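Bonds to make, read off `c1cc([C:4]#[N+:1][S-:5])ccc1C1CC1.Cl[C:7]#[CH:9]>>Cl[c:7]1[s:5][n:1][c:4](-c2ccc(C3CC3)cc2)[cH:9]1`: C4-C9 and S5-C7. Nothing on the drawing breaks outright. C4-N1 is a triple bond on the left, between the carbon that carries the aryl ring and the positively charged nitrogen, and C9-C7 is the triple bond of the alkyne. On the right, both stand inside the new ring.

Bookkeeping for later me: the chlorine-bearing carbon C7 goes to sulfur, and the hydrogen-bearing carbon C9 goes to C4. The product is a five-membered ring of S5, N1, C4, C9 and C7, with chlorine on C7, hydrogen on C9 and the aryl ring on C4. S5 has the formal negative charge on the left and N1 the formal positive one; the product is drawn with neither. The benzene ring and the cyclopropyl ring are drawn alike on both sides.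

The step drawn here, read from left to right, is a 1,3-dipolar cycloaddition of a nitrile sulfide to an alkyne.

The saddle point and the minima on both sides were optimised at B3LYP-D3(BJ)/def2-SVP, and every other level here is a single point on those structures. Open questions for this one saddle point: how high is the barrier at the geometry's own level, how far does the figure differ at each of the four other levels, and what is the reaction energy at each?

Energies are given in electronic energy at B3LYP-D3(BJ)/def2-SVP in the gas phase, unless something else is named, and a barrier is counted from the separated molecules.

Shifts go down on the page before any barrier. Start with the level that keeps the basis set of the geometry's own level: in electronic energy in the gas phase, the change from B3LYP-D3(BJ)/def2-SVP to PBE0-D3(BJ)/def2-SVP//B3LYP-D3(BJ)/def2-SVP moves the barrier, counted from the separated molecules, by 0.4 kcal/mol, which counts as about the same. Next, in electronic energy in the gas phase, the change from B3LYP-D3(BJ)/def2-SVP to M06-2X/6-31G(d)//B3LYP-D3(BJ)/def2-SVP raises the barrier, counted from the separated molecules, by 4.0 kcal/mol. Then, in electronic energy in the gas phase, the change from B3LYP-D3(BJ)/def2-SVP to ωB97X-D/6-311+G(d,p)//B3LYP-D3(BJ)/def2-SVP raises the barrier, counted from the separated molecules, by 5.3 kcal/mol. Last of the four, in electronic energy in the gas phase, the change from B3LYP-D3(BJ)/def2-SVP to ωB97M-V/def2-TZVP//B3LYP-D3(BJ)/def2-SVP raises the barrier, counted from the separated molecules, by 3.8 kcal/mol.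

Now the barriers themselves, in that order of levels, with the geometry's own level at the head. That level gives a barrier in electronic energy above the separated molecules at B3LYP-D3(BJ)/def2-SVP in the gas phase that comes to 8.6 kcal/mol. The opening single point gives a barrier in electronic energy above the separated molecules at PBE0-D3(BJ)/def2-SVP//B3LYP-D3(BJ)/def2-SVP in the gas phase that comes to 8.3 kcal/mol. The next one gives a barrier in electronic energy above the separated molecules at M06-2X/6-31G(d)//B3LYP-D3(BJ)/def2-SVP in the gas phase that comes to 12.6 kcal/mol. The third shows a barrier in electronic energy above the separated molecules at ωB97X-D/6-311+G(d,p)//B3LYP-D3(BJ)/def2-SVP in the gas phase that comes to 13.9 kcal/mol. The fourth shows a barrier in electronic energy above the separated molecules at ωB97M-V/def2-TZVP//B3LYP-D3(BJ)/def2-SVP in the gas phase that comes to 12.4 kcal/mol.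

That leaves the two ends of the step, reactants on one side and the ring on the other, with the levels in the same order. The geometry's own level gives a reaction energy of -83.5 kcal/mol in electronic energy between the separate, relaxed molecules of the two sides at B3LYP-D3(BJ)/def2-SVP in the gas phase. The single points give, in turn, a reaction energy of -93.4 kcal/mol in electronic energy between the separate, relaxed molecules of the two sides at PBE0-D3(BJ)/def2-SVP//B3LYP-D3(BJ)/def2-SVP in the gas phase and a reaction energy of -86.0 kcal/mol in electronic energy between the separate, relaxed molecules of the two sides at M06-2X/6-31G(d)//B3LYP-D3(BJ)/def2-SVP in the gas phase. The remaining two give a reaction energy of -85.9 kcal/mol in electronic energy between the separate, relaxed molecules of the two sides at ωB97X-D/6-311+G(d,p)//B3LYP-D3(BJ)/def2-SVP in the gas phase and a reaction energy of -89.8 kcal/mol in electronic energy between the separate, relaxed molecules of the two sides at ωB97M-V/def2-TZVP//B3LYP-D3(BJ)/def2-SVP in the gas phase.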